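I make rings for a living, so I read the drawing and count atoms. At the reactant end of the path sits an open chain, `COC(OC)[C-:1]([CH:2]=[CH2:3])[N+:9]#[C:7]C`. C1 carries the formal negative charge. Three groups hang on it: a carbon bearing two methoxy groups, a vinyl group made of C2 and C3, and N9. N9 carries the formal positive charge and is triply bonded to C7, and C7 bears a methyl group. So the chain runs C3, C2, C1, N9, C7, and its two ends are C3 and C7.

The whole step reads `COC(OC)[C-:1]([CH:2]=[CH2:3])[N+:9]#[C:7]C>>COC(OC)[C:1]1=[CH:2][CH2:3][C:7](C)=[N:9]1`.

As drawn, from left to right, this step is a 1,5-electrocyclisation of a C-vinyl nitrile ylide.

The product is a five-membered ring that carries no formal charges. C7-C3 is the one new bond, and no bond breaks as drawn. No hydrogen moves either. C3 stays a methylene, now sitting between C2 and C7. C7 keeps its methyl group, and C1 keeps the carbon with the two methoxy groups. The other drawn changes are these: C2-C3 drops to a single bond, C1-C2 rises to a double bond, and C7-N9 is drawn triple on the left and double on the right.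

Now for the numbers. Throughout, barriers are counted from the minimum at the reactant end of the path; unless something else is named they are given in electronic energy, in the gas phase, at B3LYP-D3(BJ)/def2-SVP. Likewise, the bond orders are of Wiberg's kind, in the IAO basis. The path has a single stage.

Keep an eye on C3 and C7, the two ends of the chain. 2% into the stretch of the path in which the bonds change, the electronic energy at B3LYP-D3(BJ)/def2-SVP in the gas phase stands at 8.4 kcal/mol above the minimum at the reactant end of the path; C7-C3 is 2.78 Å long (bond order 0.15).

Where does the transition state lie? The transition state comes at 32% of the stretch of the path in which the bonds change.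

How far has the bond change come by then? Judged by how far the bond change has come at the transition state, 25% (under 40% early, over 60% late), the transition state is early; the per cent of the stretch says where it lies on the way, which is another measure.

How high is that pass? The calculation gives a barrier of 12.3 kcal/mol in electronic energy above the minimum at the reactant end of the path at B3LYP-D3(BJ)/def2-SVP in the gas phase. Next to it stands a barrier of 9.1 kcal/mol in electronic energy above the minimum at the reactant end of the path at ωB97M-V/def2-TZVP//B3LYP-D3(BJ)/def2-SVP in the gas phase.

Where does C7-C3 reach the midpoint of its change? C7-C3 reaches half of its change at 52% of the stretch of the path in which the bonds change.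

Now C3 and C7 once more. 73% into the stretch of the path in which the bonds change, the electronic energy at B3LYP-D3(BJ)/def2-SVP in the gas phase stands at 6.6 kcal/mol below the minimum at the reactant end of the path; C7-C3 is 1.96 Å long (bond order 0.79). At 73% of that stretch the path is not yet at its end: the energy there lies 35.5 kcal/mol above the minimum at the product end of the path. For the step as drawn, the computed result is a reaction energy of -42.1 kcal/mol in electronic energy between the minima at the two ends of the path at B3LYP-D3(BJ)/def2-SVP in the gas phase. This step's reaction energy is better taken from ωB97M-V/def2-TZVP, which on the same geometries gives -52.0 kcal/mol.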